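`C[C:1]1=[CH:4][CH:3]=[CH:9][C:2](C)(C)[S:6]1>>C[C:1](/[CH:4]=[CH:3]\[CH:9]=[C:2](C)C)=[S:6]`

`CCO[C:1]1=[CH:4][CH:3]=[CH:9][C:2](C)(C)[S:6]1>>CCO[C:1](/[CH:4]=[CH:3]\[CH:9]=[C:2](C)C)=[S:6]`

Taken from left to right as drawn, the one reaction is a six-electron ring opening of a 2H-thiopyran, in which the bond from sulfur to the saturated ring carbon breaks, to an open-chain thiocarbonyl compound with a cis middle double bond and so is the other.

Between the two structures one group changes: C1 carries a methyl group in the methyl member and an ethoxy group, joined through its oxygen atom, in the ethoxy member. The bond changes are the same in the methyl member and the ethoxy member. On the left-hand side stands a six-membered ring with one sulfur atom and two carbon-carbon double bonds. Its atoms run S6, C1, C4, C3, C9, C2 and close back on S6. On the right-hand side stands an open chain, with S6 at one end and C2 at the other. S6-C2 breaks, and no new bond links two atoms that were apart. S6-C1 rises to a double bond, C2-C9 rises to a double bond and C3-C4 rises to a double bond. C9-C3 drops to a single bond and C4-C1 drops to a single bond. The changed group stands on C1 on each side, and C1 is itself an atom whose bonds change: a ring carbon on the left-hand side, the thiocarbonyl carbon on the right-hand side. S6, whose bond to C2 is lost, is its neighbour on both sides.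

Lower means further towards the negative; at 1.0 kcal/mol or less apart, two reaction energies are too close to call; a reaction energy is, for both members, the difference between the reactant and the product, each at its lowest located minimum, left-hand side subtracted from right-hand side; structures are not part of the comparison: reactants and products are those optimised at B3LYP-D3(BJ)/def2-SVP for both levels; only the level changes; the reaction energies stay electronic and in the gas phase.

The reaction energies at B3LYP/def2-SVP are 9.7 kcal/mol (the methyl member) and -5.0 kcal/mol (the ethoxy member); the difference comes to 14.7 kcal/mol, and the lower value belongs to the ethoxy member.

The methyl member's reaction energy at B3LYP-D3(BJ)/def2-SVP amounts to 13.6 kcal/mol, the ethoxy member's to -1.3 kcal/mol; the two differ by 14.9 kcal/mol, with the ethoxy member the lower.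

The difference, the ethoxy member's reaction energy less the methyl member's, is what a formal exchange would cost or give: the ethoxy member's reaction forwards together with the methyl member's backwards.

On going from B3LYP/def2-SVP to B3LYP-D3(BJ)/def2-SVP the reaction energy of the methyl member shifts by +3.9 kcal/mol, the one of the ethoxy member by +3.7 kcal/mol; with its sign, the difference is -14.7 kcal/mol before and -14.9 kcal/mol after the change, 0.2 kcal/mol apart.

For this class the count runs over 263 pairs, which draw on 242 reactions: signs aside, the median is 3.0 kcal/mol for a reaction energy's shift and 0.3 kcal/mol for a difference's change, and 1.5 kcal/mol bounds the change in eight pairs out of ten; of 220 pairs with a lower member at B3LYP/def2-SVP, that member is still the lower at B3LYP-D3(BJ)/def2-SVP in 215, the other one in none, and the call is too close in 5; that count includes this pair.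

In the case of one more pair from this class, carry the difference at B3LYP/def2-SVP over unchanged; eight times out of ten the difference at B3LYP-D3(BJ)/def2-SVP lies within 1.5 kcal/mol of that; of the 220 ranked pairs the ranking survives in 215; the 0.3 kcal/mol of a difference compares with 3.0 kcal/mol for a reaction energy on its own: at least double; what is measured is the change of level, not the error of either level.

This pair: a change of 0.2 kcal/mol in the difference, within the 1.5 kcal/mol that covers eight pairs in ten; and the ethoxy member keeps the lower reaction energy from B3LYP/def2-SVP to B3LYP-D3(BJ)/def2-SVP.

How often such an estimate holds was counted on some computed cases of the class; for further cases it may hold less often.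

On the same geometries the more reliable ωB97M-V/def2-TZVP gives reaction energies of +19.7 kcal/mol for the methyl member and +5.5 kcal/mol for the ethoxy member. In electronic energy the step for the ethoxy member is therefore uphill, not downhill.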